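`C/[CH:3]=[CH:2]/[CH-:7][N+:8]#[C:5]c1cc(F)cc(F)c1>>C[C@H:3]1[CH:2]=[CH:7][N:8]=[C:5]1c1cc(F)cc(F)c1`

`C/[CH:3]=[CH:2]/[CH-:7][N+:8]#[C:5]c1ccc([N+](=O)[O-])cc1>>C[C@@H:3]1[CH:2]=[CH:7][N:8]=[C:5]1c1ccc([N+](=O)[O-])cc1`

The two reactions drawn here belong to one class: read from left to right, each is a 1,5-electrocyclisation of a C-vinyl nitrile ylide.

The 3,5-difluorophenyl member and the 4-nitrophenyl member share one reacting chain: a methyl group on C3, C3 doubly bonded to C2, C2 singly bonded to C7, C7 bonded to N8, and N8 triply bonded to C5. C7 carries the formal negative charge and N8 the formal positive charge. In each reaction the one new bond is C5-C3, which closes the ring. No bond breaks as drawn. C2-C3 drops to a single bond, and C7-C2 rises to a double bond. The triple bond of the reactant stands as a double bond in the product, and both formal charges are gone.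

The two members differ in the aryl group alone, which sits directly on C5, an end of the new bond. In the 3,5-difluorophenyl member it is a benzene ring with two fluorine atoms meta to the carbon attached to C5. In the 4-nitrophenyl member it is a benzene ring with one nitro group para to that carbon. Each product is a neutral five-membered ring with one nitrogen atom. The ring runs C3, C2, C7, N8, C5, and C3 bears the methyl group and a hydrogen.

At 1.0 kcal/mol or less a gap counts as too close to call; the level B3LYP-D3(BJ)/def2-SVP and the gas phase apply to every barrier here; both kinds of energy are computed on one set of geometries, optimised at B3LYP-D3(BJ)/def2-SVP, with the harmonic frequencies from there; a barrier means, for both members, the height above the reactant at its lowest located minimum; for the free energies every molecule counts as an ideal gas at 1 atm and 298.15 K.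

The barriers in electronic energy are 12.0 kcal/mol for the 3,5-difluorophenyl member and 12.5 kcal/mol for the 4-nitrophenyl member: the two lie 0.5 kcal/mol apart, too close to call.

The 3,5-difluorophenyl member comes to a barrier of 13.2 kcal/mol in free energy, the 4-nitrophenyl member to one of 14.4 kcal/mol; between the two lies a gap of 1.2 kcal/mol, the 3,5-difluorophenyl member being the lower.

From electronic energy to free energy the 3,5-difluorophenyl member's barrier moves by +1.2 kcal/mol and the 4-nitrophenyl member's by +1.9 kcal/mol; the 4-nitrophenyl member's barrier less the 3,5-difluorophenyl member's makes a gap of +0.5 kcal/mol before the change and of +1.2 kcal/mol after, a move of 0.7 kcal/mol.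

Over 121 counted pairs, made of 108 reactions of this class, a gap moves by 0.4 kcal/mol in the median where a barrier moves by 0.8 kcal/mol (sizes alone), and by 1.1 kcal/mol or less in eight pairs of ten; where the gap is called in electronic energy, in 58 pairs, the order holds in free energy in 43, turns in 1 and is too close to call in 14; the class's count takes in this pair too.

When a further pair of the class is taken up, the gap in free energy is estimated as the gap in electronic energy, plus or minus 1.1 kcal/mol in eight cases of ten; the barriers themselves move at least twice as far: 0.8 kcal/mol in the median against 0.4 kcal/mol; these numbers are on the change of the kind of energy alone, not on how true the harmonic treatment is.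

With 0.7 kcal/mol, the move of this pair's gap lies within the allowance of 1.1 kcal/mol; the order of the two is too close to call in electronic energy and called in free energy, with the 3,5-difluorophenyl member the lower.

How often such an estimate holds was counted on some computed cases of the class; for further cases it may hold less often.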